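`C[C:9](=O)[N:5](O)[N:2](C)[NH2:3]`

A: Start with the bonds. C9-N3 forms. N5-C9 breaks, and N2-N3 breaks as well. N5-N2, drawn single in the reactant, rises to a double bond in the product.

B: Show me the reactant, with labels.

A: It is `C[C:9](=O)[N:5](O)[N:2](C)[NH2:3]`. The acetyl carbon C9 sits on N5, which also carries the hydroxyl group. N5 is bonded to N2, which bears a methyl group and the terminal amino nitrogen N3.

B: So the amino group and the acetyl group end up joined to each other, and the two middle nitrogens are left as a fragment of their own?

A: Yes. The products are the amide `CC(N)=O` and `C/N=N\O`. The whole change reads `C[C:9](=O)[N:5](O)[N:2](C)[NH2:3]>>C/[N:2]=[N:5]\O.C[C:9](=O)[NH2:3]`.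

B: Which atoms have to meet at the saddle point?

A: C9, N5, N2 and N3. At the transition state these reacting atoms form a ring of four atoms.

B: Then the open questions are how high the barrier is, and how far that number depends on the level named with it. Where do the geometries come from?

A: The saddle point and the minima on both sides were optimised at B3LYP-D3(BJ)/def2-SVP, and every other level is a single point on those geometries. As a convention, barriers are counted from the minimum at the reactant end of the path; unless something else is named they are given in electronic energy, in the gas phase, at B3LYP-D3(BJ)/def2-SVP.

B: Begin with the geometry's own level.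

A: For this acyl shift the calculation finds a 48.7 kcal/mol barrier in electronic energy above the minimum at the reactant end of the path at B3LYP-D3(BJ)/def2-SVP in the gas phase. The energy change of the step is a -36.7 kcal/mol reaction energy in electronic energy between the minima at the two ends of the path at B3LYP-D3(BJ)/def2-SVP in the gas phase.

B: What comes out when the dispersion term is left off the name and the basis set is kept?

A: The step then shows a 49.1 kcal/mol barrier in electronic energy above the minimum at the reactant end of the path at B3LYP/def2-SVP//B3LYP-D3(BJ)/def2-SVP in the gas phase. As for the shift, going from B3LYP-D3(BJ)/def2-SVP to B3LYP/def2-SVP//B3LYP-D3(BJ)/def2-SVP, in electronic energy in the gas phase, moves the barrier, counted from the minimum at the reactant end of the path, by 0.4 kcal/mol, which counts as about the same. Across the step this level has a -39.1 kcal/mol reaction energy in electronic energy between the minima at the two ends of the path at B3LYP/def2-SVP//B3LYP-D3(BJ)/def2-SVP in the gas phase.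

B: And the third level, with another functional and another basis set?

A: There the computed values are a 50.6 kcal/mol barrier in electronic energy above the minimum at the reactant end of the path at ωB97M-V/def2-TZVP//B3LYP-D3(BJ)/def2-SVP in the gas phase and a -34.2 kcal/mol reaction energy in electronic energy between the minima at the two ends of the path at ωB97M-V/def2-TZVP//B3LYP-D3(BJ)/def2-SVP in the gas phase.

B: How does that barrier stand against the geometry's own level?

A: Here, going from B3LYP-D3(BJ)/def2-SVP to ωB97M-V/def2-TZVP//B3LYP-D3(BJ)/def2-SVP, in electronic energy in the gas phase, raises the barrier, counted from the minimum at the reactant end of the path, by 1.9 kcal/mol.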